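What do I have on the page? I write the reaction down: `Fc1ccc([C@@:3]23O[C@@H:8]([CH:2]=[CH:1]2)[C:5](C(F)(F)F)=[C:9]3C(F)(F)F)cc1>>Fc1ccc(-[c:3]2o[cH:8][c:5](C(F)(F)F)[c:9]2C(F)(F)F)cc1.[CH:1]#[CH:2]`. I look at C3. It carries the 4-fluorophenyl group. The other member, `FC(F)[C@:3]12[CH:1]=[CH:2][C@H:8](O1)[C:5](C(F)(F)F)=[C:9]2C(F)(F)F`, carries a difluoromethyl group on that same atom. Nothing else differs. C9, next to C3, carries a trifluoromethyl group. C5, next to C8, carries a second one. C8 bears a hydrogen. An oxygen bridges C3 and C8. C1 and C2 are the alkene carbons.

Now I read off what must happen. Two bonds break: C3-C1 and C8-C2. C2-C1 ends as the triple bond of acetylene. C3-C9 and C5-C8 gain double-bond character, and C9-C5 drops to a single bond. A furan remains. The varied group sits on an atom that loses a bond.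

The forecaster reasoned that C3 would flatten on its way into the furan. It thought an aryl ring should conjugate with the growing pi system there. The forecaster expected the difluoromethyl group to offer no such help. It expected the 4-fluorophenyl member to have the lower barrier. It also guessed a figure for the gap.

Energies are given in electronic energy at ωB97M-V/def2-TZVP//B3LYP-D3(BJ)/def2-SVP in the gas phase, unless something else is named, and a barrier is counted from the reactant at its lowest located minimum. The blind forecast that the 4-fluorophenyl member would have the lower barrier holds: the barrier in electronic energy above the reactant at its lowest located minimum at ωB97M-V/def2-TZVP//B3LYP-D3(BJ)/def2-SVP in the gas phase for the difluoromethyl member, 42.2 kcal/mol, is higher than that for the 4-fluorophenyl member, 39.7 kcal/mol. On the size of the gap, the blind forecast of 2.0 kcal/mol for the gap by which the 4-fluorophenyl member would lie below the other, both barriers taken in electronic energy above the reactant at its lowest located minimum at ωB97M-V/def2-TZVP//B3LYP-D3(BJ)/def2-SVP in the gas phase, came out 0.5 kcal/mol too small, which counts as a hit. With the group on C3 as the one change, the barrier in electronic energy above the reactant at its lowest located minimum at ωB97M-V/def2-TZVP//B3LYP-D3(BJ)/def2-SVP in the gas phase of the 4-fluorophenyl member lies 2.5 kcal/mol below that of the difluoromethyl member. For a second look at the same two barriers, the barrier in electronic energy above the reactant at its lowest located minimum at B3LYP-D3(BJ)/def2-SVP in the gas phase for the difluoromethyl member, 37.0 kcal/mol, is higher than that for the 4-fluorophenyl member, 33.9 kcal/mol.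

Now I go to the two saddle points. Bond orders are Wiberg bond orders in the IAO basis, at B3LYP-D3(BJ)/def2-SVP. Where on the path do they sit? The transition state is central in both members.

The group stands on C3. I take C3-C1 now. C3-C1 at the transition state of the difluoromethyl member, 2.12 Å, is shorter than that bond at the transition state of the 4-fluorophenyl member, 2.20 Å. The share of its change in bond order that C3-C1 has made at the transition state of the difluoromethyl member, 59%, and that at the transition state of the 4-fluorophenyl member, 63%, are about the same.

Then I take C8-C2, at the carbon that bears the hydrogen. C8-C2 at the transition state of the 4-fluorophenyl member, 2.06 Å, is shorter than that bond at the transition state of the difluoromethyl member, 2.17 Å. The share of its change in bond order that C8-C2 has made at the transition state of the 4-fluorophenyl member, 55%, is smaller than that at the transition state of the difluoromethyl member, 61%.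

I set the two bonds against each other inside each member. C8-C2 at the transition state of the difluoromethyl member, 2.17 Å, is longer than C3-C1, 2.12 Å. At the transition state of the difluoromethyl member, C8-C2 and C3-C1 are about equally far along. I turn to the aryl case. C8-C2 at the transition state of the 4-fluorophenyl member, 2.06 Å, is shorter than C3-C1, 2.20 Å.

And where does each step end? The reaction energy in electronic energy between the separate, relaxed molecules of the two sides at ωB97M-V/def2-TZVP//B3LYP-D3(BJ)/def2-SVP in the gas phase for the difluoromethyl member, 18.9 kcal/mol, is higher than that for the 4-fluorophenyl member, 14.2 kcal/mol.

Does the C3-C1 distance go along with the barrier here?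

In this pair the lower barrier in electronic energy above the reactant at its lowest located minimum at ωB97M-V/def2-TZVP//B3LYP-D3(BJ)/def2-SVP in the gas phase goes with the longer C3-C1 distance at the transition state.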